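`c1ccc(O/[CH:4]=[CH:8]/[O:9][CH2:2][C:7]#[CH:6])cc1>>c1ccc(O[C@@H:4]([CH:6]=[C:7]=[CH2:2])[CH:8]=[O:9])cc1`

`CC(C)(C)O/[CH:4]=[CH:8]/[O:9][CH2:2][C:7]#[CH:6]>>CC(C)(C)O[C@H:4]([CH:6]=[C:7]=[CH2:2])[CH:8]=[O:9]`

The two reactions drawn here belong to one class: read from left to right, each is a propargyl Claisen-type [3,3]-sigmatropic rearrangement to an allene.

The phenoxy member and the tert-butoxy member differ in one place: the group on C4. The phenoxy member has a phenoxy group there, an oxygen carrying a benzene ring, and the tert-butoxy member has a tert-butoxy group, an oxygen carrying a carbon with three methyl groups. The rest of the drawing is the same in both. Each starting molecule is an alkene, C4=C8, with an oxygen on either end. C4 holds the varied group, and C8 holds O9, which leads through the methylene carbon C2 to a terminal alkyne, C7 and C6. The reacting atoms form a ring of six atoms: C4, C8, O9, C2, C7 and C6. In both reactions, C4-C6 forms and O9-C2 breaks. C8-O9 rises to a double bond, C4-C8 drops to a single bond, C2-C7 rises to a double bond, and the triple bond C7-C6 becomes a double bond. The varied group therefore sits directly on an atom that gains a bond. Each product is an aldehyde, C8=O9, joined through C4 to an allene, C6=C7=C2, and C4 keeps its phenoxy or tert-butoxy group.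

A gap is called only where it is larger than 1.0 kcal/mol; the numbers compared are electronic energies in the gas phase; both levels are asked on one set of geometries, optimised at B3LYP-D3(BJ)/def2-SVP; both members' barriers are counted from the reactant at its lowest located minimum.

The phenoxy member's barrier stands at 27.2 kcal/mol and the tert-butoxy member's at 26.0 kcal/mol at B3LYP/def2-SVP, a gap of 1.2 kcal/mol with the tert-butoxy member as the lower.

At B3LYP-D3(BJ)/def2-SVP the barrier is 24.0 kcal/mol for the phenoxy member and 23.1 kcal/mol for the tert-butoxy member: the two lie 0.9 kcal/mol apart, too close to call.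

The change from B3LYP/def2-SVP to B3LYP-D3(BJ)/def2-SVP moves the phenoxy member's barrier by -3.2 kcal/mol and the tert-butoxy member's by -2.9 kcal/mol; the gap between the two, counted as the tert-butoxy member's barrier less the phenoxy member's, changes from -1.2 kcal/mol to -0.9 kcal/mol, by 0.3 kcal/mol.

Among 79 counted pairs that 54 reactions of the class form, 2.8 kcal/mol is the median size of a barrier's move and 0.6 kcal/mol that of a gap's; eight of ten gaps move by 0.9 kcal/mol or less; of the 65 pairs whose gap is called at B3LYP/def2-SVP, the order is kept at B3LYP-D3(BJ)/def2-SVP by 59, turned round by none and too close to call for 6; this pair is one of those counted.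

As for a further pair of this class, carry the gap over from B3LYP/def2-SVP to B3LYP-D3(BJ)/def2-SVP unchanged and allow 0.9 kcal/mol, which covers eight cases of ten; the barriers themselves move at least twice as far: 2.8 kcal/mol in the median against 0.6 kcal/mol; the 0.9 kcal/mol comes from the spread of the gaps' moves and holds nothing of the error of either level.

For this pair the gap's move is 0.3 kcal/mol: within the 0.9 kcal/mol of eight in ten; the pair's order, called at B3LYP/def2-SVP, comes too close to call at B3LYP-D3(BJ)/def2-SVP.

How often such an estimate holds was counted on some computed cases of the class; for further cases it may hold less often.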